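Which bonds have to be made and broken in `Clc1ccc([S@+:3]([CH2-:2])[CH2:4][CH3:9])cc1>>Clc1ccc([S:3][CH3:2])cc1.[CH2:4]=[CH2:9]`? H9-C2 has to form; H9-C9 and C4-S3 have to break.

The step drawn here, read from left to right, is an alpha',beta elimination of a free sulfonium ylide over five centres, the ylide carbon taking the beta hydrogen, giving an alkene and a sulfide.

What is the reactant? The reactant `[CH2-:2][S@+:3]([CH2:4][CH3:9])c1ccc(Cl)cc1` is the free ylide itself. S3 carries the formal positive charge and is drawn with a defined configuration. Three carbons are bonded to it: C2, C4 and a carbon of a benzene ring that bears chlorine para to sulfur.

What sits at the reacting atoms? C2 is a methylene carbon with the formal negative charge and S3 as its one heavy neighbour. C4 is a methylene carbon between S3 and C9. C9 is a methyl carbon, and H9 is one of its three hydrogens. Through the chain of S3, C4 and C9, the ylide carbon C2 is linked to H9 in the reactant.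

What is new in the products? The sulfide `[CH3:2][S:3]c1ccc(Cl)cc1` has the new H9-C2 bond: C2 now bears three hydrogens and no formal charge, and S3 has no formal charge and two carbon neighbours. The alkene `[CH2:4]=[CH2:9]` holds C4 and C9 alone, each with two hydrogens, and C9-C4 rises to a double bond.

The two barriers told here count from the reactant at its lowest located minimum; in this class one molecule passes through the saddle point; all at B3LYP-D3(BJ)/def2-SVP, geometries and harmonic frequencies too, as an ideal gas at 298.15 K and 1 atm. To the electronic barrier are added the changes in zero-point energy and thermal enthalpy and the entropy term, which is minus the temperature times the change in entropy. This step's barrier: 11.9 kcal/mol in electronic energy, 9.9 kcal/mol in free energy; the correction is -2.0 kcal/mol. Over 62 counted steps of the class: a median correction of -1.9 kcal/mol, -2.4 kcal/mol to -1.3 kcal/mol for four in five; this step's correction lies inside that range. On a further step of the class take 1.9 kcal/mol off the electronic barrier and keep a margin of 0.6 kcal/mol: that held in at least four of five counted steps. For this step the median correction gives 10.0 kcal/mol, the computed barrier 9.9 kcal/mol: a gap of 0.1 kcal/mol, inside the margin. B3LYP-D3(BJ)/def2-SVP puts this step's electronic barrier too low: on the same geometries ωB97M-V/def2-TZVP gives 20.5 kcal/mol.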